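As drawn, the reactant `CC(=O)N(C)[C:6](/[CH:9]=[CH:5]\[CH:3]=[CH2:8])=[CH2:2]` is an open chain of six carbon atoms, running from the methylene end C2 through C6, C9, C5 and C3 to the other methylene end C8. C6 carries the nitrogen of an amide group that also bears a methyl group and an acetyl group. C9, C5 and C3 each carry one hydrogen. The middle double bond is drawn with the cis arrangement. In the product `CC(=O)N(C)[C:6]1=[CH:9][CH:5]=[CH:3][CH2:8][CH2:2]1` the two methylene ends are joined, so the chain has become a six-membered ring. One bond, C8-C2, forms. Of the three double bonds of the chain, C6-C2 drops to a single bond, C5-C9 drops to a single bond, and C8-C3 drops to a single bond. In between, C9-C6 rises to a double bond, and C3-C5 rises to a double bond. The amide group is drawn the same on both sides.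

From these structures the forecaster reasoned that this is a ring closure of a triene involving six electrons. It reasoned that the pi bonds would shift as the one sigma bond closes, so it expected a single transition state and no intermediate. On the height of the barrier, the forecaster thought that the nitrogen substituent, standing beside a terminus and not on one, should trim the value of an unsubstituted triene slightly. On the position of the transition state, the forecaster argued that replacing a pi bond by a sigma bond should release energy, and it judged that the reorganisation of the whole chain would nevertheless place the transition state centrally.

Two conventions come before the numbers. On energies, what follows is electronic energy at B3LYP-D3(BJ)/def2-SVP in the gas phase wherever nothing else is named, with each barrier counted from the minimum at the reactant end of the path. On the bonding measures, by bond order is meant the Wiberg bond order in the IAO basis, by charge the IAO charge.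

The place to look along the path is the distance between the two methylene ends. Near the start, at 2% of the stretch of the path in which the bonds change the electronic energy at B3LYP-D3(BJ)/def2-SVP in the gas phase is 7.3 kcal/mol above the minimum at the reactant end of the path, with C8-C2 at 2.79 Å (bond order 0.07). What is the top of the profile, and where does it stand? The calculation locates it precisely: the transition state lies at 46% of the stretch of the path in which the bonds change. The climb to this point comes out as a barrier of 18.0 kcal/mol in electronic energy above the minimum at the reactant end of the path at B3LYP-D3(BJ)/def2-SVP in the gas phase. On the same geometries, the second method yields a barrier of 21.2 kcal/mol in electronic energy above the minimum at the reactant end of the path at ωB97M-V/def2-TZVP//B3LYP-D3(BJ)/def2-SVP in the gas phase. Beyond the top the same pair of atoms remains the thing to watch. At the product end, at 99% of the stretch of the path in which the bonds change the electronic energy at B3LYP-D3(BJ)/def2-SVP in the gas phase is 9.9 kcal/mol below the minimum at the reactant end of the path, with C8-C2 at 1.65 Å (bond order 0.96).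

That leaves the three verdicts. Regarding the height of the climb, the blind forecast of 27.0 kcal/mol for the barrier in electronic energy above the minimum at the reactant end of the path at B3LYP-D3(BJ)/def2-SVP in the gas phase was 9.0 kcal/mol too high. The blind forecast that the transition state would be central holds: judged by how far the bond changes have come, the transition state is central. As to the form of the profile, the forecast that the path would run in one stage holds: the path has a single stage.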